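`[CH:2]#[N+:5][CH2-:3].CC[C:9](C(=O)OC)=[CH2:4]`

C2-C4 and C3-C9 are the two bonds to be made in this reaction: `[CH:2]#[N+:5][CH2-:3].CC[C:9](C(=O)OC)=[CH2:4]>>CC[C@@:9]1(C(=O)OC)[CH2:3][N:5]=[CH:2][CH2:4]1`. The step drawn here, read from left to right, is a 1,3-dipolar cycloaddition of a nitrile ylide to an alkene.

What is the left-hand molecule? `[CH:2]#[N+:5][CH2-:3]` is the nitrile ylide. C2 carries one hydrogen and is joined by a triple bond to N5, which bears the formal positive charge. C3, a methylene end bound to N5, bears the formal negative charge.

What is its partner? `[CH2:4]=[C:9](CC)C(=O)OC` is the alkene. C4 is its terminal methylene carbon, and C9 carries an ethyl group and a methyl ester group, the latter attached through its carbonyl carbon.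

Which end meets which? C2, with its hydrogen, bonds to the methylene carbon C4, and the methylene carbon C3 bonds to the substituted carbon C9.

What stands on the product side? `CC[C@:9]1(C(=O)OC)[CH2:4][CH:2]=[N:5][CH2:3]1` is a single molecule, a five-membered ring of C9, C3, N5, C2 and C4 with one nitrogen atom. C4-C9 drops to a single bond. N5 and C2 are joined by a double bond where the ylide has a triple bond, and the formal charges are gone. C9 is a stereocentre, drawn with one configuration.

Reaction energies are differences between the separate, relaxed molecules of the two sides; the geometries come from B3LYP-D3(BJ)/def2-SVP and stay the same at both levels; the energies are electronic, in the gas phase. At M06-2X/def2-TZVP this step's reaction energy is -71.7 kcal/mol; at ωB97M-V/def2-TZVP it is -75.6 kcal/mol: the reaction energy shifts by -3.9 kcal/mol. Among the 262 steps counted for this class, the median shift is -3.8 kcal/mol and eight of ten fall between -4.3 kcal/mol and -3.4 kcal/mol; this step is among those counted and lies inside that span. As to a further step of the class, the reaction energy at ωB97M-V/def2-TZVP is estimated as the one at M06-2X/def2-TZVP less 3.8 kcal/mol, usually to within 0.5 kcal/mol, that span's farthest reach from its median; that margin is on the change of level alone. Applied to this step, the rule turns -71.7 kcal/mol into -75.5 kcal/mol (less 3.8 kcal/mol); at ωB97M-V/def2-TZVP the calculation gives -75.6 kcal/mol; the difference, 0.1 kcal/mol, is inside the margin.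

How often such an estimate holds was counted on some computed cases of the class; for further cases it may hold less often.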